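Straight off the drawing of `O[C@@:3]12CO[C@@H:8]1[CH2:9]2>>O[C:3]1=[CH:9][CH2:8]OC1`: C3 carries a hydroxyl group and a methylene group, C8 carries the ring oxygen and one hydrogen, and C9 is a methylene carbon with H9 as one of its two hydrogens. Sorted by what happens to the bonds, this step stands with steps that start from one molecule, from two public data sets, recomputed alike, in which likewise a carbon-hydrogen bond forms, a carbon-carbon bond breaks, a carbon-hydrogen bond breaks and a carbon-carbon single bond becomes a double bond. Of a structure only the changing bonds, and which of them have an atom in common, decide on membership; 10 non-hydrogen atoms is the largest member's size. The reactant `O[C@@:3]12CO[C@@H:8]1[CH2:9]2` is a bicyclic ether with five ring atoms: C3, C8 and C9 make a three-membered carbocycle, while C3, the methylene carbon, the oxygen and C8 make a four-membered ring, and the two rings share the C3-C8 bond. H9 goes from C9 over to C8: C9-H9 breaks and C8-H9 forms. The C3-C8 bond breaks in the same step, and C3-C9 rises to a double bond. At the saddle point the reacting atoms C3, C8, C9 and H9 form a ring of four atoms. The product `O[C:3]1=[CH:9][CH2:8]OC1` is a five-membered cyclic ether, and what is new in it is the double bond between C3 and C9: C3 is now an enol carbon bearing the hydroxyl group, C9 bears one hydrogen, and C8 is a methylene carbon next to the oxygen. Gas phase, electronic energies, barriers from the minimum at the reactant end of the path; the geometries come from B3LYP-D3(BJ)/def2-SVP. This step's barrier reads 62.9 kcal/mol at M06-2X/def2-TZVP and 60.9 kcal/mol at ωB97M-V/def2-TZVP, a move by -2.0 kcal/mol. In its class, 309 steps computed alike, the same change comes to +0.2 kcal/mol in the median and to between -1.6 kcal/mol and +1.3 kcal/mol in eight of ten: this step lies under the lower end of that span. A small median move, +0.2 kcal/mol: the allowance is what to mind; take the barrier at M06-2X/def2-TZVP of a next step computed alike and add the median of its class; the barrier at ωB97M-V/def2-TZVP should lie within 1.8 kcal/mol of that: it held in eight of ten or more of these steps. This step's own barriers, 62.9 kcal/mol at M06-2X/def2-TZVP and 60.9 kcal/mol at ωB97M-V/def2-TZVP, differ by 2.0 kcal/mol; adding the median gives 63.1 kcal/mol and leaves 2.2 kcal/mol: outside the allowance; here the barrier at M06-2X/def2-TZVP taken as it is lies nearer than the sum. This step belongs to the 309 steps counted.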